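`COC(=O)O[C:3](=[CH2:2])[CH2:7][O:9][C:5](OC)=[CH2:4]>>COC(=O)O[C:3]([CH2:2][CH2:4][C:5](OC)=[O:9])=[CH2:7]`

`CO[C:5](=[CH2:4])[O:9][CH2:7][C:3](C(=O)N(C)C)=[CH2:2]>>CO[C:5]([CH2:4][CH2:2][C:3](C(=O)N(C)C)=[CH2:7])=[O:9]`

One class holds both reactions shown: taken from left to right as drawn, either one is a Claisen-type [3,3]-sigmatropic rearrangement of an allyl vinyl or allyl aryl ether, sulfide or amine.

One group separates the two structures: on C3, the methoxycarbonyloxy member carries a methoxycarbonyloxy group, bound through its oxygen, and the dimethylcarbamoyl member carries a dimethylcarbamoyl group, bound through its carbonyl carbon. On the left-hand side of each reaction stands an ether: O9 links C7 of an allyl unit, in which C3 is double-bonded to the methylene carbon C2, to C5 of a vinyl unit, in which C5 bears a methoxy group and is double-bonded to the methylene carbon C4. On the right-hand side stands an open-chain methyl ester: C5 is its carbonyl carbon, and the C4-C2 link joins it to C3, which now carries the methylene carbon C7 as its double-bond partner. In both members the C4-C2 bond is new and the O9-C7 bond is gone. C5-O9 rises to a double bond, and so does C7-C3; C4-C5 drops to a single bond, and so does C3-C2. On each side the changed group sits on C3, an atom whose bonds to C2 and C7 change.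

Lower means further towards the negative; at 1.0 kcal/mol or less apart, two reaction energies are too close to call; in the solvent model no structure is relaxed again: reactants and products stand as optimised in the gas phase; the four reaction energies are electronic energies, computed at B3LYP-D3(BJ)/def2-SVP; a reaction energy is, for both members, the difference between the reactant and the product, each at its lowest located minimum, left-hand side subtracted from right-hand side.

The methoxycarbonyloxy member has a reaction energy of -38.4 kcal/mol in the gas phase, the dimethylcarbamoyl member one of -38.2 kcal/mol: a difference of 0.2 kcal/mol, too close to call.

In a conductor-like polarizable continuum model of toluene, -39.5 kcal/mol is computed as the reaction energy of the methoxycarbonyloxy member, -38.1 kcal/mol as that of the dimethylcarbamoyl member; the two differ by 1.4 kcal/mol, with the methoxycarbonyloxy member the lower.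

On paper, the dimethylcarbamoyl member's reaction forwards and the methoxycarbonyloxy member's backwards add up to an exchange, whose energy is the dimethylcarbamoyl member's reaction energy less the methoxycarbonyloxy member's.

On going from the gas phase to the conductor-like model of toluene the reaction energy of the methoxycarbonyloxy member shifts by -1.1 kcal/mol, the one of the dimethylcarbamoyl member by +0.1 kcal/mol; the difference was +0.2 kcal/mol and becomes +1.4 kcal/mol: a change of 1.2 kcal/mol.

In this class, where 1,477 pairs of 1,515 reactions are counted, a reaction energy shifts by 0.6 kcal/mol in the median, a difference by 0.3 kcal/mol (sizes only); eight in ten differences change by 0.6 kcal/mol at most; ranking is possible in the gas phase for 1,083 pairs: in the conductor-like model of toluene the ranking comes out the same in 1,015, opposite in none, too close to call in 68; this pair was itself counted.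

For a pair of the class that was not counted, no correction is applied: the difference in the gas phase is taken over in the conductor-like model of toluene, and eight times out of ten that misses by 0.6 kcal/mol or less; of the 1,083 ranked pairs the ranking survives in 1,015; the 0.3 kcal/mol of a difference compares with 0.6 kcal/mol for a reaction energy on its own: at least double; what is measured is the change of medium, not the error of the continuum model.

In this pair the difference changes by 1.2 kcal/mol, outside the rule's 0.6 kcal/mol; the call is too close in the gas phase; in the conductor-like model of toluene the lower reaction energy belongs to the methoxycarbonyloxy member.

How often such an estimate holds was counted on some computed cases of the class; for further cases it may hold less often.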